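The bonds to be made and broken are read off the labelled atoms of `c1ccc([C:1]#[N+:9][CH2-:8])cc1.C1[CH:6]=[CH:4]1>>c1ccc([C:1]2=[N:9][CH2:8][C@@H:4]3C[C@H:6]23)cc1`. As drawn, from left to right, this step is a 1,3-dipolar cycloaddition of a nitrile ylide to an alkene. C1-C6 and C8-C4 are the two bonds to be made; no bond breaks outright, and C6-C4 drops to a single bond. The first partner, `[CH2-:8][N+:9]#[C:1]c1ccccc1`, is the nitrile ylide. Its reacting chain has three atoms: C1, N9 and C8. C1 carries the phenyl group and is triply bonded to N9, which bears the formal positive charge. N9 is joined to C8, a methylene end that bears the formal negative charge. C1 and C8 are the termini of the chain, and each of them takes up one new bond, while N9 between them takes up none. The second partner, `[CH:4]1=[CH:6]C1`, is cyclopropene, a three-membered ring of C4, C6 and an unlabelled methylene carbon. C4 and C6 are joined by the double bond of that ring, and each bears one hydrogen atom and no substituent. The new bonds link C1 to C6 and C8 to C4. The product, `c1ccc([C:1]2=[N:9][CH2:8][C@@H:4]3C[C@H:6]23)cc1`, contains a new five-membered ring of C1, N9, C8, C4 and C6, fused at C4 and C6 to the three-membered ring, which remains. In this product C1 bears the phenyl group and a double bond to N9, C8 is a methylene group, and C4 and C6 each keep their one hydrogen atom. The formal charges of the ylide are gone. Barriers from the complex of the two partners, in electronic energy, in the gas phase, on geometries optimised at B3LYP-D3(BJ)/def2-SVP. From the separated molecules this step's barrier at M06-2X/def2-TZVP reads 1.5 kcal/mol; they first bind to a complex 3.3 kcal/mol below them, and from that complex the barriers here are counted. -0.3 kcal/mol: by so much this step's barrier moves from M06-2X/def2-TZVP, 4.8 kcal/mol, to ωB97M-V/def2-TZVP, 4.5 kcal/mol. Its class, 193 steps computed alike, has a median of 0.0 kcal/mol for that change, with eight of ten from -0.3 kcal/mol to +0.5 kcal/mol: this step lies at the lower edge of that span. Between M06-2X/def2-TZVP and ωB97M-V/def2-TZVP the class's median move is small, 0.0 kcal/mol: on a next step of this class computed alike it is the allowance that counts: 0.5 kcal/mol around the barrier at M06-2X/def2-TZVP with the median added, as in eight of ten or more of these steps. For this step the sum is 4.8 kcal/mol and the barrier at ωB97M-V/def2-TZVP 4.5 kcal/mol: 0.3 kcal/mol apart, within the allowance; taken as it is, the barrier at M06-2X/def2-TZVP misses that at ωB97M-V/def2-TZVP by 0.3 kcal/mol; this step is itself among the 193 steps counted.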